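Let us put the step on the board: `C[C:1]([C-:2](C#N)[N+:5](c1ccncc1)=[CH2:7])=[O:4]>>C[C:1]1=[C:2](C#N)[N:5](c2ccncc2)[CH2:7][O:4]1`. We begin with what sits around the reacting atoms. C2 carries the formal negative charge and holds a cyano group, the carbonyl carbon C1 and N5. N5 carries the formal positive charge and holds a pyridine ring, and a double bond joins it to the methylene end, C7. C1 bears a methyl group and the carbonyl oxygen O4.

Now we look across the arrow. The product as drawn holds a five-membered ring. As drawn, C7-O4 forms, C1-O4 drops to a single bond, C2-C1 rises to a double bond and N5-C7 drops to a single bond. The step drawn here, read from left to right, is a ring closure of an acyl azomethine ylide to a 4-oxazoline.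

For our bookkeeping, the charges are IAO charges and the bond orders are of Wiberg's kind, in the IAO basis, at B3LYP-D3(BJ)/def2-SVP. Three questions go on the board. How long is the new bond at the transition state? How far has each of these bonds come there? And what happens to the charges on the two atoms that meet?

Take the new bond. The optimised structure has C7-O4 at 2.13 Å at the transition state, and the path ends with C7-O4 at 1.42 Å at the product end of the path. We read C7-O4 with a bond order of 0.32 at the transition state, and C7-O4 has made 26% of its change in bond order. The other bonds we marked on the drawing come as C2-C1 with a bond order of 1.30, N5-C7 with a bond order of 1.44 and C1-O4 with a bond order of 1.51.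

On to the two atoms that meet. The calculation starts them as C7 with a charge of -0.19 e at the reactant end of the path and O4 with a charge of -0.47 e. Next come C7 with a charge of -0.04 e at the transition state and O4 with a charge of -0.44 e.

Where does that place the saddle point on the path? This is an early transition state.

How high is the climb, and where does the step end? The level is ωB97M-V/def2-TZVP//B3LYP-D3(BJ)/def2-SVP in the gas phase, the energies are given in electronic energy and a barrier is counted from the minimum at the reactant end of the path, unless something else is named. The climb comes out as a 4.0 kcal/mol barrier above the minimum at the reactant end of the path, in electronic energy at ωB97M-V/def2-TZVP//B3LYP-D3(BJ)/def2-SVP in the gas phase. The step closes with a reaction energy that comes to -15.1 kcal/mol between the minima at the two ends of the path, in electronic energy at ωB97M-V/def2-TZVP//B3LYP-D3(BJ)/def2-SVP in the gas phase.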